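I start with what is drawn: `C[C:9](=[CH2:2])[C:1](F)=[CH2:6].CC/[CH:5]=[N:8]/C>>CC[C@H:5]1[CH2:2][C:9](C)=[C:1](F)[CH2:6][N:8]1C`. C9 carries a methyl group and C1 carries a fluorine. These are the two inner carbons of the diene. Its ends, C2 and C6, are plain methylene ends. In the other molecule, C5 carries an ethyl group and a hydrogen, and N8 carries a methyl group.

The step drawn here, read from left to right, is a hetero-Diels-Alder reaction of a diene with a heterodienophile.

Now I read off the changes. Two bonds form: C2-C5 and C6-N8. C9-C1 rises to a double bond. C2-C9 drops to a single bond. C1-C6 drops to a single bond. C5-N8 drops to a single bond. At the saddle point the reacting atoms form a ring of six atoms, and the transition state is endo.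

The saddle point and the minima on both sides were optimised at B3LYP-D3(BJ)/def2-SVP. Every other level is a single point on those structures. So I have three questions. What does each other level do to the barrier? How high is the barrier at each level? What is the reaction energy at each level?

Energies are given in electronic energy at B3LYP-D3(BJ)/def2-SVP in the gas phase and a barrier is counted from the separated molecules, unless something else is named.

I take the shifts one level at a time. I begin with B3LYP/6-31G(d), which carries another basis set. For this saddle point, set against B3LYP-D3(BJ)/def2-SVP, B3LYP/6-31G(d)//B3LYP-D3(BJ)/def2-SVP raises the barrier, counted from the separated molecules, by 10.1 kcal/mol (this shift includes the effect of dropping the dispersion correction); both barriers are in electronic energy in the gas phase. I turn to PBE0-D3(BJ)/def2-SVP, which keeps the basis set and changes the functional. Here, set against B3LYP-D3(BJ)/def2-SVP, PBE0-D3(BJ)/def2-SVP//B3LYP-D3(BJ)/def2-SVP lowers the barrier, counted from the separated molecules, by 1.8 kcal/mol; both barriers are in electronic energy in the gas phase. Two levels remain, and each differs in both name parts. For the step at hand, set against B3LYP-D3(BJ)/def2-SVP, M06-2X/6-311+G(d,p)//B3LYP-D3(BJ)/def2-SVP raises the barrier, counted from the separated molecules, by 4.0 kcal/mol; both barriers are in electronic energy in the gas phase. One remains. For the same step, set against B3LYP-D3(BJ)/def2-SVP, ωB97M-V/def2-TZVP//B3LYP-D3(BJ)/def2-SVP raises the barrier, counted from the separated molecules, by 6.6 kcal/mol; both barriers are in electronic energy in the gas phase.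

Now the barriers, in the same order. The step starts from a 23.1 kcal/mol barrier above the separated molecules, in electronic energy at B3LYP-D3(BJ)/def2-SVP in the gas phase. Next I write down a 33.2 kcal/mol barrier above the separated molecules, in electronic energy at B3LYP/6-31G(d)//B3LYP-D3(BJ)/def2-SVP in the gas phase. Then comes a 21.3 kcal/mol barrier above the separated molecules, in electronic energy at PBE0-D3(BJ)/def2-SVP//B3LYP-D3(BJ)/def2-SVP in the gas phase. The third single point brings a 27.1 kcal/mol barrier above the separated molecules, in electronic energy at M06-2X/6-311+G(d,p)//B3LYP-D3(BJ)/def2-SVP in the gas phase. The list closes with a 29.7 kcal/mol barrier above the separated molecules, in electronic energy at ωB97M-V/def2-TZVP//B3LYP-D3(BJ)/def2-SVP in the gas phase.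

What about the two ends of the path? I begin again at the geometry's own level, with a reaction energy that comes to -32.7 kcal/mol between the separate, relaxed molecules of the two sides, in electronic energy at B3LYP-D3(BJ)/def2-SVP in the gas phase. Next stands a reaction energy that comes to -22.1 kcal/mol between the separate, relaxed molecules of the two sides, in electronic energy at B3LYP/6-31G(d)//B3LYP-D3(BJ)/def2-SVP in the gas phase. Then I note a reaction energy that comes to -42.3 kcal/mol between the separate, relaxed molecules of the two sides, in electronic energy at PBE0-D3(BJ)/def2-SVP//B3LYP-D3(BJ)/def2-SVP in the gas phase. After that comes a reaction energy that comes to -33.2 kcal/mol between the separate, relaxed molecules of the two sides, in electronic energy at M06-2X/6-311+G(d,p)//B3LYP-D3(BJ)/def2-SVP in the gas phase. I end with a reaction energy that comes to -32.3 kcal/mol between the separate, relaxed molecules of the two sides, in electronic energy at ωB97M-V/def2-TZVP//B3LYP-D3(BJ)/def2-SVP in the gas phase.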